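Question: for the step `C[N+:3](=[CH2:7])[N-:4]C(=O)C(F)(F)F.C[CH:5]=[CH2:8]>>C[N:3]1[CH2:7][C@H:5](C)[CH2:8][N:4]1C(=O)C(F)(F)F`, what number is "the barrier", and how does that number depend on the starting point of the count and on the level of theory?

C7-C5 and N4-C8 have to be made, and these two bonds form in the same step. C7-N3 drops to a single bond, and C5-C8 drops to a single bond. As drawn, from left to right, this step is a 1,3-dipolar cycloaddition of an azomethine imine to an alkene.

In `[CH2:7]=[N+:3](C)[N-:4]C(=O)C(F)(F)F`, N3 carries a positive formal charge, a methyl group and the double bond to C7, while N4 carries a negative formal charge and the trifluoroacetyl group. In `[CH2:8]=[CH:5]C`, C5 bears the methyl group and C8 is the methylene end. C7 joins C5 and N4 joins C8, so the methylene carbon of the dipole binds the substituted carbon of the alkene. The product `C[C@H]1CN(C)N(C(=O)C(F)(F)F)C1` holds a five-membered ring of two nitrogens and three carbons. The transition state has the exo shape, the reference group being the methyl group on the alkene.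

So much can be read from the structures. How high does the saddle point lie? From which starting point is that height counted, and what becomes of it at other levels?

Energies are given in electronic energy at ωB97M-V/def2-TZVP//B3LYP-D3(BJ)/def2-SVP in the gas phase and a barrier is counted from the separated molecules, unless something else is named. On that footing the calculation gives a 12.5 kcal/mol barrier above the separated molecules, in electronic energy at ωB97M-V/def2-TZVP//B3LYP-D3(BJ)/def2-SVP in the gas phase.

Two partners offer two zeros: the separated molecules, or the complex that they form. Taken from that complex, the same saddle point has an 11.7 kcal/mol barrier above the complex of the two partners, in electronic energy at ωB97M-V/def2-TZVP//B3LYP-D3(BJ)/def2-SVP in the gas phase. How do the two zeros compare at the level that produced the geometries? Counted from the complex of the two partners the barrier in electronic energy at B3LYP-D3(BJ)/def2-SVP in the gas phase is 1.2 kcal/mol higher than counted from the separated molecules. One caution: in a basis of this size each partner borrows the other's basis functions once the two are close, which lowers the complex and the transition state by a few kcal/mol against the separated molecules (basis-set superposition).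

The next thing to vary is the level of theory, with the structures left as they are. What does each level make of the same saddle point? Keeping the structures of the saddle point and of the minima on both sides as B3LYP-D3(BJ)/def2-SVP gave them, the barrier in electronic energy above the separated molecules in the gas phase is 6.3 kcal/mol at B3LYP-D3(BJ)/def2-SVP, 14.0 kcal/mol at B3LYP/6-31G(d), 9.0 kcal/mol at PBE0-D3(BJ)/def2-TZVP, 13.0 kcal/mol at ωB97X-D/def2-TZVP and 12.5 kcal/mol at ωB97M-V/def2-TZVP.

Each level can also be held against the one that produced the geometries. To begin with, set against B3LYP-D3(BJ)/def2-SVP, B3LYP/6-31G(d)//B3LYP-D3(BJ)/def2-SVP raises the barrier, counted from the separated molecules, by 7.7 kcal/mol; both barriers are in electronic energy in the gas phase. Next in line, set against B3LYP-D3(BJ)/def2-SVP, PBE0-D3(BJ)/def2-TZVP//B3LYP-D3(BJ)/def2-SVP raises the barrier, counted from the separated molecules, by 2.7 kcal/mol; both barriers are in electronic energy in the gas phase. Finally, set against B3LYP-D3(BJ)/def2-SVP, ωB97X-D/def2-TZVP//B3LYP-D3(BJ)/def2-SVP raises the barrier, counted from the separated molecules, by 6.7 kcal/mol; both barriers are in electronic energy in the gas phase.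

Where does the step lead? The step has a reaction energy of -44.0 kcal/mol between the minima at the two ends of the path, in electronic energy at ωB97M-V/def2-TZVP//B3LYP-D3(BJ)/def2-SVP in the gas phase. The path has a reaction energy of -41.2 kcal/mol between the minima at the two ends of the path, in electronic energy at B3LYP-D3(BJ)/def2-SVP in the gas phase.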